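Let us put on the board what the forecaster could see, and what not. It had the two drawn structures, `O=[C:2]=[C:7]=[N:1][OH:9]` and `O=[C:2]([C:7]#[N:1])[OH:9]`, the list of bonds that change, the method and the medium. It had no energy, no distance and no bond order from the calculation.

We read the drawings ourselves. In the reactant the hydroxyl oxygen O9 sits on N1, at one end of a chain of cumulated double bonds that runs through C7 to C2 and on to the terminal oxygen. In the product O9 sits on C2, which is now the carbon of a carboxylic acid group, and N1 and C7 make up a cyano group. O9-C2 forms and O9-N1 breaks. The reacting atoms O9, N1, C7 and C2 form a ring of four atoms at the transition state.

Now the forecast. The forecaster reasoned that the lone pairs of the migrating oxygen and an empty orbital on C2 lie in the same plane, so that the hydroxyl group could shift without twisting the pi system. It thought that such a shift should be cheaper than a true four-centre cycloaddition. The forecaster argued that the chain would bend easily and that the nitrogen-oxygen bond would be weak and polarised. Closing so small a ring was expected to carry a cost of its own, and the forecaster judged that this cost would offset the good overlap when it set its barrier. The forecaster expected the step to release a great deal of energy, since a cyano group and an acid group would replace the cumulated chain and the weak bond. It reasoned that closing the ring would need both partial bonds to be substantially developed at the saddle point, so its guess for the position was central. For the geometry, the forecaster pictured a forming bond that would still be long and a breaking bond that would be only moderately stretched.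

We turn to the calculation, geometry first. As a matter of the path itself, the path runs in one stage, and the saddle point carries a single imaginary frequency of 553i cm-1. For the bond to carbon, the optimised structure has an O9-C2 distance of 1.97 Å at the transition state. On that distance, the forecast of 1.90 Å for O9-C2 was 0.07 Å too short, which counts as a hit. The bond to nitrogen starts from an O9-N1 distance of 1.38 Å at the reactant end of the path, and at the saddle point we find an O9-N1 distance of 1.74 Å at the transition state. The forecast of 1.70 Å for O9-N1 was 0.04 Å too short, which counts as a hit.

How high is the saddle point? We need a convention before we write any energy on the board: what follows is electronic energy at ωB97M-V/def2-TZVP on geometries from B3LYP-D3(BJ)/def2-SVP in the gas phase wherever nothing else is named, with each barrier counted from the minimum at the reactant end of the path. The climb comes out as a barrier of 22.8 kcal/mol in electronic energy above the minimum at the reactant end of the path at ωB97M-V/def2-TZVP//B3LYP-D3(BJ)/def2-SVP in the gas phase. Set against this number, the blind forecast of 28.0 kcal/mol for the barrier in electronic energy above the minimum at the reactant end of the path at ωB97M-V/def2-TZVP//B3LYP-D3(BJ)/def2-SVP in the gas phase was 5.2 kcal/mol too high. For the far side of the path the calculation gives a reaction energy of -81.6 kcal/mol in electronic energy between the minima at the two ends of the path at ωB97M-V/def2-TZVP//B3LYP-D3(BJ)/def2-SVP in the gas phase.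

How far have the bonds come at the top? We note one further convention on the board: charges are IAO charges and bond orders are Wiberg bond orders in the IAO basis, at B3LYP-D3(BJ)/def2-SVP. We write down an O9-C2 bond order of 0.36 at the transition state and an O9-N1 bond order of 0.65. In terms of progress, O9-C2 has made 28% of its change in bond order, and O9-N1 has made 40% of its change in bond order. Over the pair, the two forming and breaking bonds have made 34% of their change in bond order on average. As to where the saddle point lies along the path, the blind forecast that the transition state would be central does not hold: this is an early transition state.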